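`C[C@@H:9]1[C:7](=[O:2])[CH2:4][CH:8]=[C:6]1c1ccccc1F>>C/[CH:9]=[C:6](/c1ccccc1F)[CH:8]=[CH2:4].[C-:7]#[O+:2]`

`C[C@H:9]1[C:7](=[O:2])[CH2:4][CH:8]=[C:6]1c1cccc([N+](=O)[O-])c1>>C/[CH:9]=[C:6](/c1cccc([N+](=O)[O-])c1)[CH:8]=[CH2:4].[C-:7]#[O+:2]`

Taken from left to right as drawn, the one reaction is a cheletropic loss of carbon monoxide from a cyclic ketone to a diene and so is the other.

The one group that varies between the two structures stands on C6: a 2-fluorophenyl group in the 2-fluorophenyl member, a 3-nitrophenyl group in the 3-nitrophenyl member. On the left-hand side of each reaction stands a single molecule, a five-membered cyclic ketone. Its ring runs through C9, C7, C4, C8 and C6; C7 is the carbonyl carbon with O2 on it, C9 carries a methyl group, and C6 and C8 share the ring double bond. On the right-hand side stand two molecules: carbon monoxide, made up of C7 and O2, and an open-chain diene with the chain C9, C6, C8, C4. In both members C9-C7 breaks and C4-C7 breaks, which opens the ring. C9-C6 rises to a double bond, C8-C4 rises to a double bond, and C6-C8 drops to a single bond. C7-O2 is drawn double on the left and triple on the right. On both sides the varied group is bonded to C6, an atom whose bonds to C9 and C8 change, and C6 is next to C9, an end of a breaking bond. The fluorine stands on the ring carbon next to the one bonded to C6; the nitro group stands one ring position further along.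

Reaction energies are ranked with their signs, the more negative being the lower, and not ranked at 1.0 kcal/mol or less apart; for both members the reaction energy is taken between the separate, relaxed molecules of the two sides, right-hand side less left-hand side; structures are not part of the comparison: reactants and products are those of B3LYP-D3(BJ)/def2-SVP, and so are the harmonic frequencies; neither the level nor the medium changes: each number is a reaction energy at B3LYP-D3(BJ)/def2-SVP in the gas phase; the conditions behind a free energy are an ideal gas at 1 atm for each molecule, and 298.15 K; two product molecules have more free motion than the one reactant had, and only the free energy counts that gain of entropy.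

Taken in electronic energy, the reaction energy is 32.5 kcal/mol in the 2-fluorophenyl member's case and 31.3 kcal/mol in the 3-nitrophenyl member's, so that the 3-nitrophenyl member lies 1.2 kcal/mol lower.

For the reaction energy in free energy the calculation returns 16.8 kcal/mol for the 2-fluorophenyl member and 15.9 kcal/mol for the 3-nitrophenyl member; neither is named as the lower, since 0.9 kcal/mol is too close to call.

The 3-nitrophenyl member's reaction energy less the 2-fluorophenyl member's equals the energy of an exchange on paper, in which the 3-nitrophenyl member's reaction runs forwards and the 2-fluorophenyl member's backwards.

As the kind of energy changes, the 2-fluorophenyl member's reaction energy shifts by -15.7 kcal/mol, the 3-nitrophenyl member's by -15.4 kcal/mol; with its sign, the difference is -1.2 kcal/mol before and -0.9 kcal/mol after the change, 0.3 kcal/mol apart.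

The count for this class covers 320 pairs built from 264 reactions: the median sizes are 14.8 kcal/mol for the shift of a reaction energy and 0.3 kcal/mol for the change of a difference; in eight pairs out of ten the change stays at 0.7 kcal/mol or less; of 192 pairs with a lower member in electronic energy, that member is still the lower in free energy in 163, the other one in none, and the call is too close in 29; that count includes this pair.

For one more pair from the class, take the difference as it stands in electronic energy and use that value in free energy: eight pairs out of ten stay within 0.7 kcal/mol; the lower member stays the lower in 163 of 192 pairs that can be ranked; the 0.3 kcal/mol of a difference compares with 14.8 kcal/mol for a reaction energy on its own: at least double; the accuracy of the harmonic treatment is not what these counts test.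

The rule, applied to this pair, misses by 0.3 kcal/mol, within the 0.7 kcal/mol allowed; the ranking that can be given in electronic energy, with the 3-nitrophenyl member lower, is too close to call in free energy.

How often such an estimate holds was counted on some computed cases of the class; for further cases it may hold less often.

The electronic reaction energies are better taken from ωB97M-V/def2-TZVP, which on the same geometries gives +27.3 kcal/mol for the 2-fluorophenyl member and +26.2 kcal/mol for the 3-nitrophenyl member.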